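Let us start with what the drawing tells us. The diene `[CH2:1]=[CH:5][C:2](=[CH2:3])F` carries a fluorine on C2, an inner carbon; its two ends, C1 and C3, are plain methylene groups, and C5 bears only a hydrogen. The other molecule, `N#C/[CH:6]=[CH:7]/Cl`, has a cyano group on C6 and a chlorine on C7, on opposite sides of the double bond. With the labels in place the whole step is `F[C:2]([CH:5]=[CH2:1])=[CH2:3].N#C/[CH:6]=[CH:7]/Cl>>N#C[C@H:6]1[CH2:1][CH:5]=[C:2](F)[CH2:3][C@@H:7]1Cl`.

Now we follow the lines. C1-C6 forms and C3-C7 forms, so a ring closes. In the diene, C1-C5 drops to a single bond and C2-C3 drops to a single bond, while C5-C2 rises to a double bond. C6-C7 drops to a single bond as well. The product `N#C[C@H]1CC=C(F)C[C@@H]1Cl` is a ring of six carbons that keeps the fluorine on its double bond and holds the cyano group and the chlorine on neighbouring carbons. At the saddle point the reacting atoms form a ring of six atoms, and its shape is endo.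

We need a convention before any energy goes on the board: unless something else is named, an energy here is an electronic energy at B3LYP-D3(BJ)/def2-SVP in the gas phase, and a barrier is counted from the separated molecules. The saddle point and the minima on both sides were optimised at B3LYP-D3(BJ)/def2-SVP, and every other level is a single point on those structures.

So what do we want to know? How high is the barrier of this step? And how far does that number differ when we hand the same structures to the other four levels?

We write the shifts down level by level, starting with the levels that share the name of the geometry's own. For this saddle point, set against B3LYP-D3(BJ)/def2-SVP, B3LYP/6-31G(d)//B3LYP-D3(BJ)/def2-SVP raises the barrier, counted from the separated molecules, by 9.0 kcal/mol, both in electronic energy in the gas phase. With the geometry's own basis set written behind that same name, set against B3LYP-D3(BJ)/def2-SVP, B3LYP/def2-SVP//B3LYP-D3(BJ)/def2-SVP raises the barrier, counted from the separated molecules, by 9.6 kcal/mol, both in electronic energy in the gas phase. Next on the board is the level with the triple-zeta basis set, and there set against B3LYP-D3(BJ)/def2-SVP, B3LYP-D3(BJ)/def2-TZVP//B3LYP-D3(BJ)/def2-SVP raises the barrier, counted from the separated molecules, by 3.2 kcal/mol, both in electronic energy in the gas phase. One level with another name remains, and there set against B3LYP-D3(BJ)/def2-SVP, M06-2X/6-311+G(d,p)//B3LYP-D3(BJ)/def2-SVP raises the barrier, counted from the separated molecules, by 3.3 kcal/mol, both in electronic energy in the gas phase.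

Then the barriers themselves, in one line across the board: keeping the structures of the saddle point and of the minima on both sides as B3LYP-D3(BJ)/def2-SVP gave them, the barrier in electronic energy above the separated molecules in the gas phase is 15.5 kcal/mol at B3LYP-D3(BJ)/def2-SVP, 24.5 kcal/mol at B3LYP/6-31G(d), 25.1 kcal/mol at B3LYP/def2-SVP, 18.8 kcal/mol at B3LYP-D3(BJ)/def2-TZVP and 18.9 kcal/mol at M06-2X/6-311+G(d,p).

What does ring closure give back? The geometry's own level yields a reaction energy of -47.1 kcal/mol in electronic energy between the separate, relaxed molecules of the two sides at B3LYP-D3(BJ)/def2-SVP in the gas phase. In the same order as before, the single points return a reaction energy of -38.3 kcal/mol in electronic energy between the separate, relaxed molecules of the two sides at B3LYP/6-31G(d)//B3LYP-D3(BJ)/def2-SVP in the gas phase and then a reaction energy of -38.2 kcal/mol in electronic energy between the separate, relaxed molecules of the two sides at B3LYP/def2-SVP//B3LYP-D3(BJ)/def2-SVP in the gas phase. For the triple-zeta level we write a reaction energy of -39.8 kcal/mol in electronic energy between the separate, relaxed molecules of the two sides at B3LYP-D3(BJ)/def2-TZVP//B3LYP-D3(BJ)/def2-SVP in the gas phase. The remaining line on the board is a reaction energy of -50.0 kcal/mol in electronic energy between the separate, relaxed molecules of the two sides at M06-2X/6-311+G(d,p)//B3LYP-D3(BJ)/def2-SVP in the gas phase.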